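In `C[C:5]1=[CH:11][CH2:3][CH:2]=[C:10](C(=O)C(F)(F)F)[CH2:9]1>>C[c:5]1[cH:11][cH:3][cH:2][c:10](C(=O)C(F)(F)F)[cH:9]1.[H][H]`, H3-H9 forms. H3-C3 and C9-H9 break. As drawn, from left to right, this step is a loss of dihydrogen from a cyclohexa-1,4-diene to an arene. The reactant `C[C:5]1=[CH:11][CH2:3][CH:2]=[C:10](C(=O)C(F)(F)F)[CH2:9]1` is a six-membered carbocycle of C5, C11, C3, C2, C10 and C9, taken in that order round the ring. Its two double bonds are C11-C5 and C10-C2. C3 and C9 are the two methylene carbons of the ring, and two ring atoms separate them along either path: C11 and C5 on one side, C2 and C10 on the other. C3 carries H3 and another hydrogen; C9 carries H9 and another hydrogen. C5 bears a methyl group, C11 and C2 bear one hydrogen each, and C10 bears a trifluoroacetyl group, a ketone whose carbonyl carbon is joined to C10 and to a trifluoromethyl group. Each methylene carbon is flanked by double-bond carbons: C3 by C11 and C2, C9 by C5 and C10. No bond of the methyl group or of the trifluoroacetyl group stands among those that change. Around the ring, C3-C11, C3-C2, C5-C9 and C9-C10 gain double-bond character, and C11-C5 and C10-C2 drop in order. The products are dihydrogen `[H][H]`, made of H3 and H9, and the arene `C[c:5]1[cH:11][cH:3][cH:2][c:10](C(=O)C(F)(F)F)[cH:9]1`, whose new aromatic ring carries the methyl group on C5 and the trifluoroacetyl group on C10, with C9 between them, while C3 and C9 now bear one hydrogen each. Barriers from the reactant at its lowest located minimum, in electronic energy, in the gas phase, on geometries optimised at B3LYP-D3(BJ)/def2-SVP. 51.5 kcal/mol at M06-2X/def2-TZVP, 50.6 kcal/mol at ωB97M-V/def2-TZVP: this step's barrier moves by -0.9 kcal/mol between the two. The 83 steps of its class computed alike show -0.7 kcal/mol in the median for that change, eight of ten between -0.9 kcal/mol and -0.4 kcal/mol: this step lies at the lower edge of that span. The barrier at M06-2X/def2-TZVP with the class's median added came within 0.3 kcal/mol of the barrier at ωB97M-V/def2-TZVP in eight of ten or more of these steps: allow for as much on a next step of the class. This step's own sum, 50.8 kcal/mol, misses its barrier at ωB97M-V/def2-TZVP by 0.2 kcal/mol: within the allowance; without the median added the miss is 0.9 kcal/mol; this step is one of the 83 steps counted.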